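Which bonds must break and which must be made in `O=[C:7]1[CH2:2][C:1](Br)=[C:5](C(F)(F)F)[CH2:4][O:8]1>>O=[C:7]=[O:8].FC(F)(F)[C:5]([C:1](Br)=[CH2:2])=[CH2:4]`, and what stands at the reacting atoms? As drawn, from left to right, this step is a retro-hetero-Diels-Alder loss of carbon dioxide from a 3,6-dihydro-2-pyranone to a diene. The bonds that must break are C2-C7 and C4-O8, and no bond forms between atoms unbonded in the reactant. On the product side, C2-C1 rises to a double bond, C5-C4 rises to a double bond and O8-C7 rises to a double bond. C1-C5, drawn double in the reactant, drops to a single bond. The reactant `O=[C:7]1[CH2:2][C:1](Br)=[C:5](C(F)(F)F)[CH2:4][O:8]1` is a six-membered cyclic ester with one oxygen in the ring. C7 is its carbonyl carbon and O8 its ring oxygen. C2 and C4 are methylene carbons. C1 bears the bromine and C5 bears the trifluoromethyl group. The products are carbon dioxide `O=[C:7]=[O:8]`, built from C7, O8 and the carbonyl oxygen, and the open-chain diene `[CH2:2]=[C:1](Br)[C:5](=[CH2:4])C(F)(F)F`, whose methylene ends are C2 and C4 and whose inner carbons are C1 and C5. The geometries come from B3LYP-D3(BJ)/def2-SVP and stay the same at both levels; the energies are electronic, in the gas phase; by reaction energy is meant the difference between the separate, relaxed molecules of the two sides. This step's reaction energy is -3.5 kcal/mol at B3LYP/def2-SVP and 0.5 kcal/mol at B3LYP-D3(BJ)/def2-SVP, a shift of +4.0 kcal/mol; so the reaction energy changes sign with the level. Within the class, over 492 counted steps, the shift has its median at +4.3 kcal/mol; +3.6 kcal/mol to +5.9 kcal/mol holds eight of ten; this step is among those counted and lies inside that span. With a further step of this class in hand, the class's rule gives its reaction energy at B3LYP-D3(BJ)/def2-SVP as the one at B3LYP/def2-SVP plus 4.3 kcal/mol, with a margin of 1.6 kcal/mol (how far the span above reaches from its median); such a margin covers the move from one level to the other and says nothing of the error left at the second. For this step the rule yields -3.5 kcal/mol plus 4.3 kcal/mol, that is 0.8 kcal/mol; the value computed at B3LYP-D3(BJ)/def2-SVP is 0.5 kcal/mol; the difference, 0.3 kcal/mol, is inside the margin.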